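Student: Which way round does this azide add across this alkene, and how high is the barrier each way?

Tutor: Let us go slowly and start with what is drawn. The azide `C[Si](C)(C)N=[N+]=[N-]` is a chain of three nitrogens. With the labels, `C[Si](C)(C)[N:6]=[N+:4]=[N-:9]`, N6 carries the silicon with its three methyl groups, N4 stands in the middle, and N9 is the bare end of the chain. The alkene `CC(=O)O[CH:2]=[CH2:3]` has two carbons to offer: C2 bears the acetate oxygen and one hydrogen, and C3 is a methylene end. Each end of the azide must find a carbon, so there are two ways for the molecules to meet. Both ways close a five-membered ring of three nitrogens and two carbons, and in both C2-C3 drops to a single bond and N6-N4 drops to a single bond.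

The ways differ in the new bonds. On the substituted carbon at terminal nitrogen path, N6-C3 and N9-C2 form, giving `CC(=O)O[C@H:2]1[CH2:3][N:6]([Si](C)(C)C)[N:4]=[N:9]1`: the acetate-bearing carbon is bonded to N9 and the silyl-bearing nitrogen to the methylene carbon. On the substituted carbon at substituted nitrogen path, N6-C2 and N9-C3 form, giving `CC(=O)O[C@H]1CN=NN1[Si](C)(C)C`: the acetate-bearing carbon and the silyl-bearing nitrogen are neighbours in the ring. Keep those two pairings in mind, since everything below asks about them.

What would one expect from the drawings alone? The forecaster reasoned that the acetate oxygen would push electron density toward C3. It reasoned that C3 would then be the nucleophilic carbon and that C2 would carry developing positive character. The forecaster thought that N9 would be the electrophilic end of the azide and that N6 would be the end that donates. The forecaster argued that C3 should bond to N9 and C2 to N6, whereas the other pairing would be mismatched. The forecaster expected that the substituted carbon at substituted nitrogen path would have the lower barrier. The forecaster judged that placing the acetoxy carbon beside the silylated nitrogen would reduce the gap somewhat and that the electronic preference would still dominate.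

For the energies, the level is ωB97M-V/def2-TZVP//B3LYP-D3(BJ)/def2-SVP in the gas phase and the energies are given in electronic energy, unless something else is named; a barrier is counted from the separated molecules. The blind forecast that the substituted carbon at substituted nitrogen path would have the lower barrier holds: the barrier in electronic energy above the separated molecules at ωB97M-V/def2-TZVP//B3LYP-D3(BJ)/def2-SVP in the gas phase on the substituted carbon at terminal nitrogen path, 23.8 kcal/mol, is higher than that on the substituted carbon at substituted nitrogen path, 20.4 kcal/mol. The blind forecast of 2.5 kcal/mol for the gap by which the substituted carbon at substituted nitrogen path would lie below the other, both barriers taken in electronic energy above the separated molecules at ωB97M-V/def2-TZVP//B3LYP-D3(BJ)/def2-SVP in the gas phase, came out 0.9 kcal/mol too small, which counts as a hit.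

Now let us follow each path to its saddle point, where the reacting atoms form a ring of five atoms in both cases. For charges and for any talk of how far a bond has come, the bond orders are of Wiberg's kind, in the IAO basis and the charges are IAO charges, at B3LYP-D3(BJ)/def2-SVP. The optimised structure on the first path has N6-C3 at 2.07 Å and N9-C2 at 2.11 Å at the transition state of the substituted carbon at terminal nitrogen path. N6-C3 and N9-C2 are about equally far along at the transition state of the substituted carbon at terminal nitrogen path. Turning to the other path, the optimised structure shows N6-C2 at 2.11 Å and N9-C3 at 2.06 Å at the transition state of the substituted carbon at substituted nitrogen path. The transition state is early in both paths.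

With both paths followed to the top, we can compare them directly. The barrier in electronic energy above the separated molecules at ωB97M-V/def2-TZVP//B3LYP-D3(BJ)/def2-SVP in the gas phase of the substituted carbon at terminal nitrogen path lies 3.4 kcal/mol above that of the substituted carbon at substituted nitrogen path. The substituted carbon at substituted nitrogen path is favoured over the substituted carbon at terminal nitrogen path, of the paths computed.

What differs between the two saddle points? Begin with the silyl-bearing nitrogen: the charge on N6 at the transition state of the substituted carbon at terminal nitrogen path, -0.41 e, is more positive than that at the transition state of the substituted carbon at substituted nitrogen path, -0.45 e. Next look at the two alkene carbons, which carry 0.03 e on C2 at the transition state of the substituted carbon at terminal nitrogen path and -0.27 e on C3. At the other saddle point the same two carbons carry 0.08 e on C2 at the transition state of the substituted carbon at substituted nitrogen path and -0.31 e on C3.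

Beyond the saddle points lie the two ring products, and you may ask how they compare. The reaction energy in electronic energy between the separate, relaxed molecules of the two sides at ωB97M-V/def2-TZVP//B3LYP-D3(BJ)/def2-SVP in the gas phase on the substituted carbon at substituted nitrogen path, -30.0 kcal/mol, is lower than that on the substituted carbon at terminal nitrogen path, -24.5 kcal/mol. Finally, the barrier in electronic energy above the separated molecules at B3LYP-D3(BJ)/def2-SVP in the gas phase on the substituted carbon at substituted nitrogen path, 13.9 kcal/mol, is lower than that on the substituted carbon at terminal nitrogen path, 17.3 kcal/mol.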